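`C=[CH:8][O:2][C:3](N)=[CH2:1]`

What sits on and next to the reacting atoms? The reactant, `C=[CH:8][O:2][C:3](=C)[NH2:5]`, is built around one oxygen atom, O2, which links two carbon atoms. One of them is C8, the inner carbon of a vinyl group. The other is C3. C3 carries an amino group, whose nitrogen is N5, and a double bond to a terminal methylene carbon, which is called C1 where it takes part.

Which bonds does each channel change? Channel 2 is written `C=[CH:8][O:2][C:3](=C)[NH2:5]>>C=[C:3]=[O:2].C=[CH:8][NH2:5]`. Between reactant and products N5-C8 forms, C8-O2 breaks and C3-N5 breaks, and C3-O2 rises to a double bond. The product side holds two molecules, `C=C=O` and `C=CN`; the nitrogen now stands on the vinyl carbon. Channel 1 is written `C=[CH:8][O:2][C:3](N)=[CH2:1]>>C=[CH:8][CH2:1][C:3](N)=[O:2]`. Here C8-C1 forms, C8-O2 breaks, C3-O2 rises to a double bond and C3-C1 drops to a single bond. The product is one molecule, `C=[CH:8][CH2:1][C:3](N)=[O:2]`, an amide that keeps the nitrogen on C3.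

What do the two channels have in common? In both, C8-O2 breaks, and C8 is bonded in the product to an atom that hangs on C3 in the reactant: the nitrogen N5 in channel 2, the methylene carbon C1 in channel 1. In each channel the reacting atoms form a ring of four atoms at the transition state.

What would one expect from the structures alone? The forecaster pictured channel 1 as a sigmatropic shift. It reasoned that the amino group would push electron density toward the methylene carbon and would steady the carbon that becomes the carbonyl carbon. It thought that the amide product would be strongly stabilised and that this should keep the barrier down. For channel 2 the forecaster pictured a four-centre shift of nitrogen that gives off ketene. It expected poor orbital overlap there, and it judged that the two products would be less stabilised than an amide. The forecaster expected that channel 1 would have the lower barrier, and it guessed a size for the gap between the two.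

For all that comes next, energies are given in electronic energy at B3LYP-D3/TZVP in the gas phase, unless something else is named, and a barrier is counted from the reactant as the data set optimised it on its own. The energies are the RGD1 data set's own, at B3LYP-D3/TZVP; the set assigned each saddle point to its reaction with a trained classifier and reports no path followed from any of them at a DFT level; bond orders and charges are ours, at B3LYP-D3(BJ)/def2-SVP on the data set's geometries. On the two barriers: the blind forecast that channel 1 would have the lower barrier holds: the barrier in electronic energy at B3LYP-D3/TZVP in the gas phase (above the reactant as the data set optimised it on its own) on channel 1, 52.5 kcal/mol, is lower than that on channel 2, 56.6 kcal/mol. The blind forecast of 30.0 kcal/mol for the gap by which channel 1 would lie below the other, both barriers taken in electronic energy at B3LYP-D3/TZVP in the gas phase (above the reactant as the data set optimised it on its own), came out 25.9 kcal/mol too large.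

What does the saddle point of channel 2 look like? The optimised structure has 1.77 Å for N5-C8 and 1.77 Å for C8-O2 and 1.47 Å for C3-N5 at the transition state of channel 2. A word on how far a bond has changed needs a measure: the bond orders are of Wiberg's kind, in the IAO basis, at B3LYP-D3(BJ)/def2-SVP on the data set's geometries. By that measure on average the three forming and breaking bonds stand at 40% of their change in bond order at the transition state of channel 2, and the calculation finds a synchronicity of 0.74 at the transition state of channel 2. Within the ring, N5-C8 is further along than C3-N5 at the transition state of channel 2, and C8-O2 is further along than C3-N5 at the transition state of channel 2. The transition state of channel 2 is early.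

And the saddle point of channel 1? Its geometry shows 2.01 Å for C8-C1 and 1.70 Å for C8-O2 at the transition state of channel 1. On average the two forming and breaking bonds stand at 47% of their change in bond order, and beside that stands a synchronicity of 0.94 at the transition state of channel 1. The transition state of channel 1 is central.

Where do the two product sides lie in energy? The reaction energy in electronic energy at B3LYP-D3/TZVP in the gas phase (between the molecules of the two sides, each as the data set optimised it on its own) on channel 1, -32.0 kcal/mol, is lower than that on channel 2, 5.7 kcal/mol.

What is the verdict on the barriers? Channel 1 has the lower barrier of the two channels told here, and the barrier in electronic energy at B3LYP-D3/TZVP in the gas phase (above the reactant as the data set optimised it on its own) of channel 2 lies 4.1 kcal/mol above that of channel 1.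

How evenly do the bonds change in each ring? The synchronicity at the transition state of channel 2, 0.74, is smaller than that at the transition state of channel 1, 0.94.

What of the bond that the channels share? In both channels C8-O2 breaks. C8-O2 at the transition state of channel 1, 1.70 Å, is shorter than that bond at the transition state of channel 2, 1.77 Å. Does the C8-O2 distance at the transition state go along with the barrier here? In this pair the lower barrier in electronic energy at B3LYP-D3/TZVP in the gas phase goes with the shorter C8-O2 distance at the transition state.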